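Two bonds have to be made in `C/[N+:6]([CH2-:5])=[CH:2]/[C:4](C)=O.C[C:3]#[C:1]CO>>C[N:6]1[CH2:5][C:3](C)=[C:1](CO)[C@H:2]1[C:4](C)=O`: C2-C1 and C5-C3. The drawing has no bond that breaks outright. C1-C3 is a triple bond on the left and a double bond on the right, and C2-N6 goes from a double bond to a single bond. Let us read off the partners. In the first molecule, C5 is a methylene end, C2 carries the acetyl group, and N6 carries the methyl group and is bonded to both C5 and C2. In the second molecule, C1 bears the hydroxymethyl group and C3 bears the methyl group. The product is a five-membered ring that holds one nitrogen atom.

The step drawn here, read from left to right, is a 1,3-dipolar cycloaddition of an azomethine ylide to an alkyne.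

Let us put our questions on the board before any number. How high is the climb to the saddle point? In which kind of energy do we quote it? And from which zero do we count it?

For what we write up here, the level is ωB97M-V/def2-TZVP//B3LYP-D3(BJ)/def2-SVP in the gas phase, the energies are given in electronic energy and a barrier is counted from the separated molecules, unless something else is named. We start from the bare electronic energy, where the calculation gives a 6.9 kcal/mol barrier at ωB97M-V/def2-TZVP//B3LYP-D3(BJ)/def2-SVP in the gas phase, in electronic energy, above the separated molecules. The zero-point correction brings us to an 8.2 kcal/mol barrier at ωB97M-V/def2-TZVP//B3LYP-D3(BJ)/def2-SVP in the gas phase, in electronic energy with zero-point energy, above the separated molecules. Enthalpy comes next, with a 7.6 kcal/mol barrier at ωB97M-V/def2-TZVP//B3LYP-D3(BJ)/def2-SVP in the gas phase, in enthalpy, above the separated molecules.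

Now we turn to the free energy of activation, which is the difference in Gibbs free energy between the transition state and the reactants, the quantity that enters the rate constant in transition-state theory. The harmonic treatment opens this part of the board with a 22.2 kcal/mol barrier at ωB97M-V/def2-TZVP//B3LYP-D3(BJ)/def2-SVP in the gas phase, in free energy (harmonic, 1 atm), above the separated molecules. With the low modes treated after Grimme, we write a 22.0 kcal/mol barrier at ωB97M-V/def2-TZVP//B3LYP-D3(BJ)/def2-SVP in the gas phase, in free energy (low modes after Grimme, 1 atm), above the separated molecules. Changing the standard state as well leaves us with a 20.1 kcal/mol barrier at ωB97M-V/def2-TZVP//B3LYP-D3(BJ)/def2-SVP in the gas phase, in free energy (low modes after Grimme, 1 M), above the separated molecules.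

Now for the zero. Counting from the complex, we read a 12.5 kcal/mol barrier at ωB97M-V/def2-TZVP//B3LYP-D3(BJ)/def2-SVP in the gas phase, in electronic energy, above the complex of the two partners. The same complex as zero carries a 15.0 kcal/mol barrier at ωB97M-V/def2-TZVP//B3LYP-D3(BJ)/def2-SVP in the gas phase, in free energy (low modes after Grimme, 1 M), above the complex of the two partners. The level of the geometries has a gap of its own between the two zeros. Counted from the complex of the two partners the barrier in electronic energy at B3LYP-D3(BJ)/def2-SVP in the gas phase is 7.6 kcal/mol higher than counted from the separated molecules. One caution: in a basis of this size each partner borrows the other's basis functions once the two are close, which lowers the complex and the transition state by a few kcal/mol against the separated molecules (basis-set superposition).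

Where does the step lead? The path has a reaction energy of -61.9 kcal/mol at B3LYP-D3(BJ)/def2-SVP in the gas phase, in electronic energy, between the minima at the two ends of the path. It closes with a reaction energy of -66.0 kcal/mol at ωB97M-V/def2-TZVP//B3LYP-D3(BJ)/def2-SVP in the gas phase, in electronic energy, between the minima at the two ends of the path.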